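Student: How high is the barrier of this step, and how far does the number differ from one level of theory to the next?

Tutor: Look at the structures as drawn: `C=C[N:7]=[N+:6]=[N-:2].CC(=O)N[C:5](C)=[CH2:8]>>C=C[N:7]1[N:6]=[N:2][CH2:8][C@@:5]1(C)NC(C)=O` On the left, a chain of three nitrogens, N7, N6 and N2, carries a vinyl group on N7, and N2 is its open end with nothing further attached. The drawing puts a formal positive charge on N6 and a formal negative charge on N2. In the other partner, C5 bears a methyl group and the nitrogen of an acetamide group, and C8 beside it is a plain methylene end.

Now read across the arrow. N7 is bonded to C5 on the right, and N2 is bonded to C8, so two bonds form. The C5-C8 double bond drops to a single bond, and N7-N6 drops to a single bond. C5 keeps its methyl group and its acetamide nitrogen, and N7 keeps its vinyl group. As drawn, from left to right, this step is a 1,3-dipolar cycloaddition of an azide to an alkene.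

At the saddle point the reacting atoms form a ring of five atoms. That saddle point and the minima on both sides were optimised at B3LYP-D3(BJ)/def2-SVP. The two other levels, M06-2X/6-311+G(d,p) and ωB97M-V/def2-TZVP, are single points on those structures.

So what is open? How high is the barrier at the level of the geometry? What does each single-point level do to that number? And what becomes of the reaction energy?

The level is B3LYP-D3(BJ)/def2-SVP in the gas phase, the energies are given in electronic energy and a barrier is counted from the complex of the two partners, unless something else is named. Take the shifts before the barriers themselves, one level after another. In the calculation, going from B3LYP-D3(BJ)/def2-SVP to M06-2X/6-311+G(d,p)//B3LYP-D3(BJ)/def2-SVP, in electronic energy in the gas phase, raises the barrier, counted from the complex of the two partners, by 5.0 kcal/mol. As for the other single point, going from B3LYP-D3(BJ)/def2-SVP to ωB97M-V/def2-TZVP//B3LYP-D3(BJ)/def2-SVP, in electronic energy in the gas phase, raises the barrier, counted from the complex of the two partners, by 5.2 kcal/mol.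

What, then, are the barriers themselves? In the computed energies, level after level on the same structures (the saddle point and the minima on both sides, from B3LYP-D3(BJ)/def2-SVP), the barrier in electronic energy above the complex of the two partners in the gas phase reads 19.3 kcal/mol at B3LYP-D3(BJ)/def2-SVP, 24.3 kcal/mol at M06-2X/6-311+G(d,p) and 24.5 kcal/mol at ωB97M-V/def2-TZVP.

One question is left: how does the product side lie against the starting side, level by level? The optimisation level yields a -18.6 kcal/mol reaction energy between the minima at the two ends of the path, in electronic energy at B3LYP-D3(BJ)/def2-SVP in the gas phase. Next comes a -23.5 kcal/mol reaction energy between the minima at the two ends of the path, in electronic energy at M06-2X/6-311+G(d,p)//B3LYP-D3(BJ)/def2-SVP in the gas phase. The third value is a -24.3 kcal/mol reaction energy between the minima at the two ends of the path, in electronic energy at ωB97M-V/def2-TZVP//B3LYP-D3(BJ)/def2-SVP in the gas phase.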